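How many ways can this diene and this aldehyde close a ring, and what sets those ways apart at their transition states?

Every way starts from the same two molecules, the diene `COC/[CH:3]=[CH:7]/[CH:9]=[CH2:8]` and the aldehyde `COC(=O)C[CH:2]=[O:4]`. What differs is which end of the diene meets which end of the carbon-oxygen double bond. C3 carries the methoxymethyl group, C8 is the methylene end, and C2 carries the side chain with the ester group. On the endo ortho path, drawn as `COC/[CH:3]=[CH:7]/[CH:9]=[CH2:8].COC(=O)C[CH:2]=[O:4]>>COC[C@H:3]1[CH:7]=[CH:9][CH2:8][O:4][C@H:2]1CC(=O)OC`, C3-C2 forms and C8-O4 forms. On the endo meta path, drawn as `COC/[CH:3]=[CH:7]/[CH:9]=[CH2:8].COC(=O)C[CH:2]=[O:4]>>COC[C@@H:3]1[CH:7]=[CH:9][CH2:8][C@H:2](CC(=O)OC)[O:4]1`, C8-C2 forms and C3-O4 forms. Each orientation also has an exo path, which makes the same bonds as its endo partner. These two paths end in `COC[C@@H:3]1[CH:7]=[CH:9][CH2:8][C@@H:2](CC(=O)OC)[O:4]1` for exo meta and `COC[C@H:3]1[CH:7]=[CH:9][CH2:8][O:4][C@@H:2]1CC(=O)OC` for exo ortho, and each product differs from its endo partner in the drawn configuration at C2. Each product holds a six-membered ring of C3, C7, C9, C8, O4 and C2.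

Before we look at the bonds, note that charges are IAO charges and bond orders are Wiberg bond orders in the IAO basis, at B3LYP-D3(BJ)/def2-SVP. Along every path C7-C9 rises to a double bond, and C3-C7, C8-C9 and C2-O4 each drops to a single bond. Three questions are open. How far have the two forming bonds come at each transition state? How high is each barrier? And does anything at the transition state go along with the barrier?

For every height below, unless something else is named, barriers are counted from the separated molecules and given in electronic energy, in the gas phase, at ωB97M-V/def2-TZVP//B3LYP-D3(BJ)/def2-SVP.

Start with the endo ortho path, whose transition state holds a ring of six reacting atoms, as on the other three paths. On average the two forming bonds stand at 42% of their change in bond order at the transition state of the endo ortho path, and the transition state of the endo ortho path is central. The calculation shows a barrier on the endo ortho path of 21.6 kcal/mol in electronic energy above the separated molecules at ωB97M-V/def2-TZVP//B3LYP-D3(BJ)/def2-SVP in the gas phase.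

Now change the orientation and keep the endo name: C8-C2 and C3-O4 are the bonds to watch. On average the two forming bonds stand at 40% of their change in bond order at the transition state of the endo meta path, and the transition state of the endo meta path is early. Which of the two new bonds has come further? At the transition state of the endo meta path, C8-C2 is further along than C3-O4. Here we meet a barrier on the endo meta path of 20.2 kcal/mol in electronic energy above the separated molecules at ωB97M-V/def2-TZVP//B3LYP-D3(BJ)/def2-SVP in the gas phase.

The exo meta path forms those same two bonds, and on average the two forming bonds stand at 40% of their change in bond order at the transition state of the exo meta path; the transition state of the exo meta path is central. This route shows a barrier on the exo meta path of 20.9 kcal/mol in electronic energy above the separated molecules at ωB97M-V/def2-TZVP//B3LYP-D3(BJ)/def2-SVP in the gas phase.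

The exo ortho path returns to C3-C2 and C8-O4 as its new bonds. On average the two forming bonds stand at 42% of their change in bond order at the transition state of the exo ortho path, and the transition state of the exo ortho path is central. Next comes a barrier on the exo ortho path of 24.6 kcal/mol in electronic energy above the separated molecules at ωB97M-V/def2-TZVP//B3LYP-D3(BJ)/def2-SVP in the gas phase.

Now put the paths side by side, beginning with the two meta paths. The barrier in electronic energy above the separated molecules at ωB97M-V/def2-TZVP//B3LYP-D3(BJ)/def2-SVP in the gas phase of the endo meta path and that of the exo meta path lie 0.7 kcal/mol apart, which counts as about the same. For this pair, the endo meta path and the exo meta path lie too close to name a winner. Within the endo name, from the endo ortho path to the endo meta path the barrier in electronic energy above the separated molecules at ωB97M-V/def2-TZVP//B3LYP-D3(BJ)/def2-SVP in the gas phase goes down by 1.4 kcal/mol, from 21.6 kcal/mol to 20.2 kcal/mol. Between the two ortho paths, the barrier in electronic energy above the separated molecules at ωB97M-V/def2-TZVP//B3LYP-D3(BJ)/def2-SVP in the gas phase on the exo ortho path, 24.6 kcal/mol, is higher than that on the endo ortho path, 21.6 kcal/mol.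

How evenly do the two forming bonds advance at the four transition states? In rising order of the synchronicity at the transition state: the endo meta path, 0.80, and the exo meta path, 0.82, about the same; the exo ortho path, 0.91, and the endo ortho path, 0.92, about the same. At the aldehyde oxygen, in rising order of the charge on O4 at the transition state: the endo meta path, -0.48 e, and the exo meta path, -0.47 e, about the same; the endo ortho path, -0.44 e, and the exo ortho path, -0.44 e, about the same.

Does the barrier go along with the charge on O4 at the transition state?

Among the four paths, in every pair that differs in both, the lower barrier in electronic energy above the separated molecules at ωB97M-V/def2-TZVP//B3LYP-D3(BJ)/def2-SVP in the gas phase goes with the more negative charge on O4 at the transition state; in one further pair the barrier differs though that charge does not.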